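We start from the drawn structure: `O=C(N1CCCC1)[C@@H:6]1CC[CH2:4][N:3]1[C:1](=[O:2])[CH:7]1Cc2ccccc2[CH2:5]1`. At the far end sits a saturated five-membered ring whose nitrogen carries a carbonyl group, and that carbonyl carbon is bonded to C6. C6 belongs to a second saturated five-membered ring, which passes through the methylene C4 and closes at N3. On the other side of the molecule, C7 is a ring carbon of a five-membered ring fused to a benzene ring, with the methylene C5 beside it. C7 is bonded to C1, C1 holds O2, and C1 is bonded to N3: C1-N3 is the moving part. No bond forms or breaks: this is a turn about the bond from carbon to nitrogen of a tertiary amide. We keep every label in view as that bond turns. Both energies and geometries stem from a neural network potential named OrbMol v2.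

The forecaster saw the drawing, the type of step and a note on the start, and no number. It took the start for the usual rotamer, with the branched C7 facing the less hindered methylene C4, and judged that the end would lie only slightly higher. It reasoned that rotation broke the overlap of the nitrogen lone pair with the carbonyl, and that the gas phase offered nothing around the molecule to favour the polar ground state. The crowding from C7 and C6, relieved on twisting, and the electron-withdrawing second amide on C6, which made N3 a poorer donor, both took a little off the barrier of a simple dialkyl amide, while the five-membered ring pushed the other way by favouring conjugation a little. It found no hydrogen bond donor to hold either form, though the pendant carbonyl might touch C1 weakly at the saddle and help slightly. It settled on a barrier somewhat under that of the simple amide, with N3 pyramidal at the saddle and C1-N3 stretched to nearly a single-bond length.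

OrbMol v2 stands in for ωB97M-V with def2-TZVPD. The side of O2 is held by C6 at the start and by C4 at the end. At the start the torsion angle O2-C1-N3-C4 is about -175°, at the saddle point 62°, at the end about 0°, and at the transition state the torsion angle O2-C1-N3-C6 comes to -62°; it is about -10° at the start and about 180° at the end. Barriers start from the first minimum, in gas-phase electronic energy, unless noted. We write up a 17.4 kcal/mol barrier in electronic energy. The path was traced from a single initial conformer. Beside that figure goes a barrier of 17.2 kcal/mol in free energy (298 K, one atmosphere, low modes after Grimme). On the barrier in electronic energy the forecaster said 17.5 kcal/mol, which is 0.1 kcal/mol too high. The end lies at 0.9 kcal/mol in electronic energy against the start, which counts as level, and the free energy of the step at 298 K comes to 1.3 kcal/mol.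

Now we turn to the geometry. At the start C1-N3 is 1.35 Å, at the transition state 1.43 Å, at the end 1.36 Å. For the axis at the transition state the forecast came to 1.45 Å, 0.02 Å too long. The total of the bond angles around N3 reads about 335° at the saddle point, against 358° at the start and 360° at the end. At the saddle point C6 and C4 straddle the carbonyl plane and lean toward O2. C1-C7 is 1.52 Å at the start, 1.53 Å in the transition structure and 1.52 Å at the end. C1-C7 turns as well on the way: the dihedral angle N3-C1-C7-C5 goes from about 165° at the start to -146° at the saddle and to about -60° at the end. Only one of the two paths over the top was calculated.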